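`COC(=O)[C:4]1=[CH:7][C@@H:3]2C[C@](C)(Cl)[C@H:5]1[O:9][C:8]2=O`

A methyl ester sits on C4, and a carbon bearing a methyl group and a chlorine atom sits next to C5, in the step `COC(=O)[C:4]1=[CH:7][C@@H:3]2C[C@](C)(Cl)[C@H:5]1[O:9][C:8]2=O>>COC(=O)[C:4]1=[CH:5][C@@](C)(Cl)C[CH:3]=[CH:7]1.O=[C:8]=[O:9]`. The step drawn here, read from left to right, is a retro-Diels-Alder loss of carbon dioxide from the bicyclic adduct of a 2-pyrone and an alkene. The left side is one molecule, a bridged lactone. Its bridgehead carbons are C3 and C5, each carrying one hydrogen, and three bridges of two atoms run between them. One bridge is the alkene of C7 and C4, with C7 bonded to C3 and C4 bonded to C5. The second is a methylene, bonded to C3, and the carbon with methyl and chlorine, bonded to C5. The third is the lactone unit, in which C8 carries the carbonyl oxygen and is bonded to C3, while O9 is bonded to C5. The right side is two molecules: a methyl ester of a cyclohexadiene, and carbon dioxide, which is built from C8, O9 and the carbonyl oxygen. Two bonds break, C3-C8 and C5-O9, and no new link joins atoms that were apart on the left side. In the carbocycle, C3-C7 rises to a double bond, C4-C5 rises to a double bond, and C7-C4 drops to a single bond. O9-C8 rises to a double bond. The ester now stands on C4, an inner carbon of the diene. C3 and C5 are stereocentres on the left side and alkene carbons on the right side, where the carbon with methyl and chlorine is the one stereocentre. Both levels are run on one set of geometries, from B3LYP-D3(BJ)/def2-SVP; the energies are electronic, in the gas phase; a reaction energy is the difference between the separate, relaxed molecules of the two sides. The reaction energy of this step is -4.0 kcal/mol at B3LYP-D3(BJ)/def2-SVP, -11.0 kcal/mol at B3LYP-D3(BJ)/def2-TZVP: the reaction energy shifts by -7.0 kcal/mol. For this class (384 counted steps), the shift has a median of -6.7 kcal/mol, eight of ten from -7.5 kcal/mol to -6.2 kcal/mol; this step is among those counted and lies inside that span. As to a further step of the class, its reaction energy at B3LYP-D3(BJ)/def2-SVP less 6.7 kcal/mol stands for the one at B3LYP-D3(BJ)/def2-TZVP, usually to within 0.8 kcal/mol, that span's farthest reach from its median; that margin is on the change of level alone. Worked on this step, -4.0 kcal/mol less 6.7 kcal/mol makes -10.7 kcal/mol; the calculation at B3LYP-D3(BJ)/def2-TZVP has -11.0 kcal/mol, a gap of 0.3 kcal/mol, inside the margin.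

How often such an estimate holds was counted on some computed cases of the class; for further cases it may hold less often.

This step's reaction energy is better taken from ωB97M-V/def2-TZVP, which on the same geometries gives -2.6 kcal/mol.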